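We read the groups off the drawing first: `[CH2:8]=[N+:7]=[N-:9].C[C:3]#[C:1]C(F)F>>C[C:3]1=[C:1](C(F)F)[CH2:8][N:7]=[N:9]1`. C1 carries the difluoromethyl group, and its neighbour C3 carries a methyl group. On the diazo partner, C8 is the methylene end with its two hydrogens, N7 stands in the middle of the chain, and N9 is the terminal nitrogen.

Now we read across the arrow. Two new bonds form, C8-C1 and N9-C3, and the atoms C1, C3, N9, N7 and C8 close into a ring of five in the drawn product. C8-N7 drops to a single bond. C1-C3 is drawn as a triple bond on the left and as a double bond on the right.

As drawn, from left to right, this step is a 1,3-dipolar cycloaddition of a diazo compound to an alkyne.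

At the saddle point of this step, the reacting atoms form a ring of five atoms. We optimise that saddle point and the minima on both sides at B3LYP-D3(BJ)/def2-SVP, and every other level here is a single point on those geometries.

That leaves us with some open questions. What does each single point do to the barrier of this step? Which way does each shift go, and by how much? How high does the barrier stand at each level? Let us put the convention on the board before we write any energy. Unless something else is named, an energy here is an electronic energy at B3LYP-D3(BJ)/def2-SVP in the gas phase and a barrier is counted from the complex of the two partners.

We start with the level that keeps the method of the geometry and changes the basis set. In electronic energy in the gas phase, the change from B3LYP-D3(BJ)/def2-SVP to B3LYP-D3(BJ)/def2-TZVP//B3LYP-D3(BJ)/def2-SVP moves the barrier, counted from the complex of the two partners, by 0.5 kcal/mol: the two values count as about the same.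

Now we change the method as well. In electronic energy in the gas phase, the change from B3LYP-D3(BJ)/def2-SVP to M06-2X/6-311+G(d,p)//B3LYP-D3(BJ)/def2-SVP moves the barrier, counted from the complex of the two partners, by 0.4 kcal/mol: the two values count as about the same.

Then comes the same method with the other basis set. In electronic energy in the gas phase, the change from B3LYP-D3(BJ)/def2-SVP to M06-2X/def2-TZVP//B3LYP-D3(BJ)/def2-SVP raises the barrier, counted from the complex of the two partners, by 1.8 kcal/mol.

One method remains for us to write up. In electronic energy in the gas phase, the change from B3LYP-D3(BJ)/def2-SVP to ωB97X-D/def2-TZVP//B3LYP-D3(BJ)/def2-SVP raises the barrier, counted from the complex of the two partners, by 3.1 kcal/mol.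

Those are the shifts. Now we write the heights themselves, in the same order, with the geometry's own level at the head. On the geometries optimised at B3LYP-D3(BJ)/def2-SVP, the saddle point's and those of the minima on both sides, the barrier in electronic energy above the complex of the two partners in the gas phase comes to 15.4 kcal/mol at B3LYP-D3(BJ)/def2-SVP, 15.9 kcal/mol at B3LYP-D3(BJ)/def2-TZVP, 15.8 kcal/mol at M06-2X/6-311+G(d,p), 17.2 kcal/mol at M06-2X/def2-TZVP and 18.5 kcal/mol at ωB97X-D/def2-TZVP.

And what about the energy of the whole step, from one minimum to the other? We begin the column with a -50.4 kcal/mol reaction energy at B3LYP-D3(BJ)/def2-SVP in the gas phase, in electronic energy, between the minima at the two ends of the path. Beneath it we write a -47.9 kcal/mol reaction energy at B3LYP-D3(BJ)/def2-TZVP//B3LYP-D3(BJ)/def2-SVP in the gas phase, in electronic energy, between the minima at the two ends of the path. Next comes a -53.1 kcal/mol reaction energy at M06-2X/6-311+G(d,p)//B3LYP-D3(BJ)/def2-SVP in the gas phase, in electronic energy, between the minima at the two ends of the path. The line below it holds a -51.3 kcal/mol reaction energy at M06-2X/def2-TZVP//B3LYP-D3(BJ)/def2-SVP in the gas phase, in electronic energy, between the minima at the two ends of the path. The column closes with a -54.8 kcal/mol reaction energy at ωB97X-D/def2-TZVP//B3LYP-D3(BJ)/def2-SVP in the gas phase, in electronic energy, between the minima at the two ends of the path.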